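`C[C:1]#[N+:9][CH2-:3].CN(C)C(=O)C[C:7]#[CH:5]`

Do C1-C7 and C3-C5 both have to be made in `C[C:1]#[N+:9][CH2-:3].CN(C)C(=O)C[C:7]#[CH:5]>>CN(C)C(=O)C[C:7]1=[CH:5][CH2:3][N:9]=[C:1]1C`, and does any bond have to break?

The step drawn here, read from left to right, is a 1,3-dipolar cycloaddition of a nitrile ylide to an alkyne.

Yes, both are new on the product side. C1-C7 forms between the nitrile carbon of the ylide and the inner carbon of the alkyne, and C3-C5 forms between the methylene end of the ylide and the terminal carbon of the alkyne. No bond breaks as drawn. On the left stands the nitrile ylide `[CH2-:3][N+:9]#[C:1]C`. Its C1 carries a methyl group and a triple bond to N9, which bears the formal positive charge; C3, bonded to N9, is a methylene end with the formal negative charge. Beside it stands the alkyne `[CH:5]#[C:7]CC(=O)N(C)C`, whose C5 carries one hydrogen and whose C7 carries a methylene group leading to the dimethylamide group. On the right stands `C[C:1]1=[N:9][CH2:3][CH:5]=[C:7]1CC(=O)N(C)C`, one neutral molecule with a five-membered ring of C1, N9, C3, C5 and C7. In that ring, C7-C5 is a double bond where the alkyne has a triple one, and the carbon-nitrogen triple bond of the ylide stands as a double bond between C1 and N9.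

The energies are electronic, in the gas phase; by reaction energy is meant the difference between the separate, relaxed molecules of the two sides; both levels are run on one set of geometries, from B3LYP-D3(BJ)/def2-SVP. The reaction energy of this step is -87.3 kcal/mol at B3LYP/def2-SVP, -95.0 kcal/mol at B3LYP-D3(BJ)/def2-SVP, a shift of -7.7 kcal/mol. In this class, with 296 steps counted, shifts run from -9.4 kcal/mol to -5.8 kcal/mol in eight cases of ten, with a median of -7.3 kcal/mol; among those counted, this step lies inside that span. On a further step of the class, take 7.3 kcal/mol off its reaction energy at B3LYP/def2-SVP to estimate the one at B3LYP-D3(BJ)/def2-SVP, with a margin of 2.1 kcal/mol (how far that span reaches from its median); such a margin covers the move from one level to the other and says nothing of the error left at the second. Worked on this step, -87.3 kcal/mol less 7.3 kcal/mol makes -94.6 kcal/mol; at B3LYP-D3(BJ)/def2-SVP the calculation gives -95.0 kcal/mol; the two values lie 0.4 kcal/mol apart, inside the margin.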